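The dipole `Cl[C:1]#[N+:8][N-:4]c1ccccc1` carries a chlorine on C1 and a phenyl ring on N4, with N8 between them. The alkyne `c1ccc([C:2]#[CH:6])nc1` has a pyridine ring on C2 and a hydrogen on C6.

Which atoms can meet? C1 and N4 are the two ends of the dipole, C2 and C6 the two ends of the triple bond, and each end of the one can close onto either end of the other. One way is the reaction `Cl[C:1]#[N+:8][N-:4]c1ccccc1.c1ccc([C:2]#[CH:6])nc1>>Cl[c:1]1[n:8][n:4](-c2ccccc2)[c:2](-c2ccccn2)[cH:6]1`: C1-C6 forms, N4-C2 forms, and the product `Cl[c:1]1[cH:6][c:2](-c2ccccn2)[n:4](-c2ccccc2)[n:8]1` has the pyridine ring on the carbon beside the phenyl-bearing nitrogen. This is the substituted carbon at nitrogen path. In the substituted carbon at carbon path, C1-C2 forms and N4-C6 forms, giving `Cl[c:1]1[n:8][n:4](-c2ccccc2)[cH:6][c:2]1-c1ccccn1`, with the pyridine ring on the carbon beside the chlorine-bearing carbon. In each product C1, N8, N4, C2 and C6 make up a ring of five atoms.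

Which end should go where? The forecaster reasoned that C1 would be the nucleophilic end of the dipole, with the larger orbital coefficient. It reasoned that the lowest unoccupied orbital of the alkyne would lean toward C6. The forecaster argued that the leading orbital interaction should pair C1 with C6. The forecaster judged that the pyridine ring beside the phenyl on N4 would carry a price, and that this price would stay beneath the electronic gain at C1. The forecaster expected that the substituted carbon at nitrogen path would have the lower barrier, and that the margin between the two barriers would be the electronic preference minus that price.

The level here is ωB97M-V/def2-TZVP//B3LYP-D3(BJ)/def2-SVP in the gas phase and the kind of energy electronic energy, save where another is named; a barrier is measured from the separated molecules. On the two barriers, the blind forecast that the substituted carbon at nitrogen path would have the lower barrier holds: the barrier in electronic energy above the separated molecules at ωB97M-V/def2-TZVP//B3LYP-D3(BJ)/def2-SVP in the gas phase on the substituted carbon at nitrogen path, 2.6 kcal/mol, is lower than that on the substituted carbon at carbon path, 4.4 kcal/mol. The blind forecast of 2.5 kcal/mol for the gap by which the substituted carbon at nitrogen path would lie below the other, both barriers taken in electronic energy above the separated molecules at ωB97M-V/def2-TZVP//B3LYP-D3(BJ)/def2-SVP in the gas phase, came out 0.7 kcal/mol too large, which counts as a hit.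

How far have the new bonds come at the saddle point? Bond orders are Wiberg bond orders in the IAO basis and charges are IAO charges, at B3LYP-D3(BJ)/def2-SVP. The transition state is early in both paths. On one side, C1-C6 has made 15% of its change in bond order at the transition state of the substituted carbon at nitrogen path, and N4-C2 has made 7% of its change in bond order. On the other, C1-C2 has made 14% of its change in bond order at the transition state of the substituted carbon at carbon path, and N4-C6 has made 13% of its change in bond order. At the transition state of the substituted carbon at carbon path, C1-C2 and N4-C6 are about equally far along.

What do the atoms carry at that point? The two paths are about the same in the charge on C1 and the charge on N4, all at the transition state. Attention turns to the alkyne carbons, where the calculation shows C6 with a charge of -0.20 e at the transition state of the substituted carbon at nitrogen path and C2 with a charge of -0.03 e. The second path has C2 with a charge of -0.05 e at the transition state of the substituted carbon at carbon path and C6 with a charge of -0.19 e.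

Now the two barriers can be set side by side: the barrier in electronic energy above the separated molecules at ωB97M-V/def2-TZVP//B3LYP-D3(BJ)/def2-SVP in the gas phase of the substituted carbon at carbon path lies 1.8 kcal/mol above that of the substituted carbon at nitrogen path. In the calculation, the substituted carbon at nitrogen path is favoured over the substituted carbon at carbon path, of the paths computed.

Then the two products: the reaction energy in electronic energy between the separate, relaxed molecules of the two sides at ωB97M-V/def2-TZVP//B3LYP-D3(BJ)/def2-SVP in the gas phase on the substituted carbon at nitrogen path, -117.5 kcal/mol, is higher than that on the substituted carbon at carbon path, -119.8 kcal/mol.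

A final comparison returns to the barriers: the barrier in electronic energy above the separated molecules at B3LYP-D3(BJ)/def2-SVP in the gas phase on the substituted carbon at nitrogen path, -2.6 kcal/mol, is lower than that on the substituted carbon at carbon path, 1.0 kcal/mol.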